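`CC[N:4](/[CH:2]=[N:3]/C(F)(F)F)[C:9](C)=O>>CC/[N:4]=[CH:2]/[N:3](C(F)(F)F)[C:9](C)=O`

`CC[N:4](/[CH:2]=[N:3]/C(F)F)[C:9](C)=O>>CC/[N:4]=[CH:2]/[N:3](C(F)F)[C:9](C)=O`

The pair shown is made of two reactions of a single class: each time, from left to right as drawn, a 1,3-shift of an acyl group between the two nitrogens of an amidine.

The one change between the two structures lies on the carbon attached to N3: the trifluoromethyl member has three fluorines there, and the difluoromethyl member has two fluorines and a hydrogen. On the left-hand side of each reaction stands an amidine with the acetyl group on N4, the nitrogen that also bears the ethyl group. C2 carries one hydrogen and is double-bonded to N3, and the fluorinated group stands on N3. On the right-hand side stands the isomer with the acetyl group on N3. For both members, the right-hand side has a new bond, C9-N3, that the left-hand side lacks, and C9-N4 is lost. Between the same two drawings, N4-C2 rises to a double bond and C2-N3 drops to a single bond. The group that differs between the members sits directly on N3, an atom whose bonds change, on both sides of the arrow. On the left-hand side, C2 and N4 stand between N3 and C9. On the right-hand side, the fluorinated group and C9 share N3.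

A reaction energy is, for both members, the difference between the reactant and the product, each at its lowest located minimum, left-hand side subtracted from right-hand side; two reaction energies within 1.0 kcal/mol of each other are too close to call; otherwise the more negative one is named as the lower; the four numbers rest on the structures optimised in the gas phase; only the medium changes; the reaction energies stay electronic and at B3LYP-D3(BJ)/def2-SVP.

The reaction energies in the gas phase are 15.2 kcal/mol (the trifluoromethyl member) and 6.7 kcal/mol (the difluoromethyl member): a difference of 8.5 kcal/mol, and the difluoromethyl member lies lower.

For the reaction energy in a conductor-like polarizable continuum model of toluene the calculation returns 16.3 kcal/mol for the trifluoromethyl member and 8.0 kcal/mol for the difluoromethyl member, so that the difluoromethyl member lies 8.3 kcal/mol lower.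

Run the difluoromethyl member's reaction forwards and the trifluoromethyl member's backwards, on paper: the energy of that exchange is the difluoromethyl member's reaction energy less the trifluoromethyl member's.

As the medium changes, the trifluoromethyl member's reaction energy shifts by +1.1 kcal/mol, the difluoromethyl member's by +1.3 kcal/mol; with its sign, the difference is -8.5 kcal/mol before and -8.3 kcal/mol after the change, 0.2 kcal/mol apart.

Within the class (70 counted pairs from 65 reactions), the median shift of a reaction energy is 0.2 kcal/mol in size, the median change of a difference 0.3 kcal/mol; eight in ten differences change by 0.7 kcal/mol or less; 43 pairs can be ranked in the gas phase, and in the conductor-like model of toluene the ranking is unchanged in 39, reversed in none and lost, as too close, in 4; the pairs counted for the class include this pair.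

If a further pair from the class is to be judged, the difference in the gas phase is kept as the estimate in the conductor-like model of toluene, with 0.7 kcal/mol either way covering eight cases out of ten; the lower member stays the lower in 39 of 43 pairs that can be ranked; here the difference is no steadier than a single reaction energy, whose median shift is 0.2 kcal/mol against 0.3 kcal/mol; what is measured is the change of medium, not the error of the continuum model.

For this pair the rule is off by 0.2 kcal/mol, a miss within the 0.7 kcal/mol that covers eight pairs in ten; in the gas phase as in the conductor-like model of toluene, the lower reaction energy belongs to the difluoromethyl member.

How often such an estimate holds was counted on some computed cases of the class; for further cases it may hold less often.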